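How far does the barrier of this step shift between two kinds of calculation, and what do I allow for on a next step of its kind? Let us start from the drawing, `C[C:2](C)=[NH:8].C[CH:1](N)N>>C[C:2](C)([NH2:8])[C:1](C)(N)N`, where two methyl groups sit on C2 and one hydrogen on N8, while C1 bears a methyl group, two amino groups and H1.

The steps of one class all share one pattern of changing bonds between the same elements; in this step a carbon-carbon bond forms, a hydrogen-nitrogen bond forms, a carbon-hydrogen bond breaks and a carbon-nitrogen double bond becomes a single bond; the members are steps that start from two molecules, taken from a public data set and computed anew. The class takes in which changing bonds share an atom and leaves out all else in a structure; in size the members go up to 10 non-hydrogen atoms.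

The molecule carrying C2 is an imine, with C2-N8 as its carbon-nitrogen double bond. The molecule carrying C1 is a geminal diamine, and H1 is the single hydrogen on that carbon. H1 passes from C1 to N8: C1-H1 breaks and H1-N8 forms. In the same step C1-C2 forms, and C2-N8 drops to a single bond. At the saddle point C1, C2, N8 and H1 make up a ring of four atoms. In the product C1-C2 is the new bond between two carbons that carry no hydrogen, C2 bears the amino group of N8, and N8 now has two hydrogens.

Counted from the separated molecules: electronic energies, gas phase, geometries from B3LYP-D3(BJ)/def2-SVP throughout. This step's barrier reads 79.5 kcal/mol at M06-2X/def2-TZVP and 81.4 kcal/mol at ωB97M-V/def2-TZVP, a move by +1.9 kcal/mol. Eight of ten of the 76 steps of its class computed alike show a move between -1.6 kcal/mol and +0.5 kcal/mol, with a median of -0.9 kcal/mol: this step lies over the upper end of that span. The class's median move, -0.9 kcal/mol, is smaller than the allowance, so it is the allowance that counts; take the barrier at M06-2X/def2-TZVP of a next step computed alike and add the median of its class; the barrier at ωB97M-V/def2-TZVP should lie within 1.4 kcal/mol of that: eight of ten or more of the counted steps lay inside. With nothing added this step's barriers at M06-2X/def2-TZVP and at ωB97M-V/def2-TZVP lie 1.9 kcal/mol apart; the sum with the median, 78.6 kcal/mol, is 2.8 kcal/mol off, outside the allowance; for this one step adding the median widens the miss. This step is itself among the 76 steps counted.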